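The same bonds stand on both sides of this step, and the same atoms carry them. Here is the molecule: `c1ccc2[c:3]([c:6]([n:7]c(C)c2N(CCC)CCC)-[c:1]2[c:4](ccc[cH:2]2)[Cl:9])[cH:5]1` I read an isoquinoline with its ring nitrogen N7. C6 is bonded to N7, and C6 carries a chlorophenyl ring through C1. A methyl group sits on the carbon beside N7 on its other side. The next carbon round the ring carries a dipropylamino group. Both of these groups lie on the far edge of the isoquinoline, away from the turning ring.

Behind coordinates and energies stands the neural network potential OrbMol v2. I put my finger on C1-C6 and follow what moves. The step is the passage of two joined aromatic rings through a common plane. The isoquinoline is one partner and the chlorophenyl ring is the other. Of the four atoms beside the axis, C3 belongs to a fused ring, N7 is bare, C4 bears a chlorine and C2 bears a hydrogen. I also mark the outer atoms. Cl9 and H2 ride on the turning ring, and H5 rides on the carbon bonded to C3.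

The drawing leaves several things open. How far out of line do the two rings sit at each point? Which edge passes which edge? Which atoms come nearest on each edge? Does the axis bond stretch on the way through? What does the passage cost?

I begin with the angle about the axis. In the form it leaves the twist about C1-C6 is about 70°, at the saddle point 12°, in the form it reaches about 70°. The torsion angle C4-C1-C6-C3 is 165° in the transition state. Now I look at the two edges. At the saddle point C4 faces N7 and C2 faces C3. On the edge where C4 faces N7, the closest contact at the saddle point is Cl9···N7 at 2.78 Å. On the edge where C2 faces C3, the closest contact at the saddle point is H2···H5 at 1.64 Å. I turn to the axis itself and the angle at its foot. C1-C6 is 1.49 Å in the form it leaves, 1.51 Å at the saddle point and 1.49 Å in the form it reaches. In the form it leaves the angle C2-C1-C6 is 119°, at the transition state 122°, in the form it reaches 119°.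

That gives me the shape at all three points. The potential approximates ωB97M-V with def2-TZVPD. Now I read the energies. Gas-phase electronic energy is meant, measured from the starting form. The passage costs a 19.4 kcal/mol barrier. The barrier comes from a single starting conformer. The end minus the start is 0.2 kcal/mol, too little to call one the lower. I keep the account to the edges I have followed. Only this passage was computed, not the one that brings C4 past C3.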